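The bond to be made in `C[Si](C)(C)C[C:1]([C:3](C)=[CH2:5])=[N+:4]=[N-:6]>>C[Si](C)(C)C[C:1]1=[C:3](C)[CH2:5][N:6]=[N:4]1` is C5-N6, and no pair of bonded atoms has to come apart. The step drawn here, read from left to right, is a 1,5-electrocyclisation of a vinyldiazo compound to a 3H-pyrazole.

What is the molecule on the left? It is an open chain. C1 is the diazo carbon, double-bonded to N4, which is double-bonded in turn to the terminal N6. N4 carries a formal positive charge and N6 a formal negative charge. C1 is also singly bonded to C3, and C3 is double-bonded to C5, the methylene end of the vinyl unit.

What is the molecule on the right? It is a neutral five-membered ring of C1, C3, C5, N6 and N4, with no formal charges. Its new bond joins the methylene end to the terminal nitrogen.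

Which other bonds differ as drawn? C3-C5 drops to a single bond, C1-C3 rises to a double bond, and C1-N4 drops to a single bond.

What sits at the reacting atoms? C1 carries a trimethylsilylmethyl group, C3 carries a methyl group, and C5 carries two hydrogens. Neither nitrogen carries a substituent.

By reaction energy is meant the difference between the reactant and the product, each at its lowest located minimum; the energies are electronic, in the gas phase; one set of geometries, optimised at B3LYP-D3(BJ)/def2-SVP, serves both levels.

At B3LYP-D3(BJ)/def2-SVP this step's reaction energy is -11.2 kcal/mol; at ωB97M-V/def2-TZVP it is -18.1 kcal/mol; that is a shift of -6.9 kcal/mol.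

Over 97 counted steps of this class, shifts run from -7.8 kcal/mol to -5.7 kcal/mol in eight cases of ten, with a median of -6.7 kcal/mol; this step is among those counted and lies inside that span.

As to a further step of the class, the reaction energy at ωB97M-V/def2-TZVP is estimated as the one at B3LYP-D3(BJ)/def2-SVP less 6.7 kcal/mol; the margin is 1.1 kcal/mol (how far the span above reaches from its median); such a margin covers the move from one level to the other and says nothing of the error left at the second.

For this step the rule yields -11.2 kcal/mol less 6.7 kcal/mol, that is -17.9 kcal/mol, where ωB97M-V/def2-TZVP gives -18.1 kcal/mol, 0.2 kcal/mol away, inside the margin.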